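Which bonds have to be made and broken in `COC(=O)[C:8](C)=[N+:9]=[N-:3].COC[N:1]=[CH2:5]>>COC[N:1]1[N:3]=[N:9][C@:8](C)(C(=O)OC)[CH2:5]1`, and what can be said of its barrier?

Two bonds have to be made, C8-C5 and N3-N1, and no bond breaks outright in this step. As drawn, from left to right, this step is a 1,3-dipolar cycloaddition of a diazo compound to an imine. Let us take the two molecules in turn. The diazo compound is `COC(=O)[C:8](C)=[N+:9]=[N-:3]`. Its carbon C8 carries a methyl group, a methyl ester group attached through the carbonyl carbon, and a double bond to N9. N9 bears the formal positive charge, and the terminal nitrogen N3, double-bonded to N9, bears the formal negative charge. The imine is `[CH2:5]=[N:1]COC`. Its double bond joins N1 to C5. C5 is a methylene end with two hydrogens and nothing else on it, and N1 carries a methoxymethyl group, linked through that group's methylene carbon.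

The new bonds pair the ends of the two molecules: C8 with C5, and N3 with N1. At the carbon ends, C8-N9 drops to a single bond, and C5-N1 drops to a single bond. The N9-N3 link is drawn as a double bond on both sides of the arrow. The product `COC[N:1]1[CH2:5][C@@:8](C)(C(=O)OC)[N:9]=[N:3]1` has one new five-membered ring, running N1, N3, N9, C8, C5 and back to N1. The formal charges are gone. C8 now bears the methyl group, the ester group, N9 and C5, four different neighbours, and is a stereocentre as drawn. N1 now has N3 and C5 as ring neighbours beside its methoxymethyl group.

Barriers from the separated molecules, in electronic energy, in the gas phase, on geometries optimised at B3LYP-D3(BJ)/def2-SVP. +2.6 kcal/mol: by so much this step's barrier moves from B3LYP-D3(BJ)/def2-SVP, 16.4 kcal/mol, to ωB97M-V/def2-TZVP, 19.0 kcal/mol. In its class, 46 steps computed alike, the same change comes to +3.2 kcal/mol in the median and to between +1.9 kcal/mol and +4.0 kcal/mol in eight of ten: this step lies inside that span. The barrier at B3LYP-D3(BJ)/def2-SVP with the class's median added came within 1.3 kcal/mol of the barrier at ωB97M-V/def2-TZVP in eight of ten or more of these steps: allow for as much on a next step of the class. This step's own sum, 19.6 kcal/mol, misses its barrier at ωB97M-V/def2-TZVP by 0.6 kcal/mol: within the allowance; with nothing added the two barriers lie 2.6 kcal/mol apart; this step is itself among the 46 steps counted.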